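`[CH2:7]=[N+:1]=[N-:4].C1COC([C:6]#[N:3])O1>>C1COC([C:6]2=[N:3][N:4]=[N:1][CH2:7]2)O1`

`[CH2:7]=[N+:1]=[N-:4].FC(F)(F)[C:6]#[N:3]>>FC(F)(F)[C:6]1=[N:3][N:4]=[N:1][CH2:7]1`

Read from left to right, both reactions drawn here are of one class: each is a 1,3-dipolar cycloaddition of a diazo compound to a cyano group.

The single change between the two structures is the group on C6. The 1,3-dioxolan-2-yl member carries a saturated ring of five atoms, joined through the ring carbon that lies between its two oxygens; the trifluoromethyl member carries a carbon bearing three fluorines. C6 is the cyano carbon, bound to N3 by a triple bond, so the varied group stands directly on a reacting atom, one that takes up a new bond. The other reactant is the same in both members: diazomethane, a chain of the methylene carbon C7, the central nitrogen N1 and the terminal nitrogen N4, with a formal positive charge on N1 and a formal negative charge on N4. Two bonds form, C7-C6 and N4-N3, and these join the two ends of the chain to the two atoms of the cyano group. No bond is drawn as broken. C7-N1 drops to a single bond and C6-N3 drops to a double bond, while N1-N4 is drawn double on both sides. Each product is a neutral ring of five atoms, running C6, N3, N4, N1, C7, with two hydrogens on C7.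

Both kinds of energy are computed on one set of geometries, optimised at B3LYP-D3(BJ)/def2-SVP, with the harmonic frequencies from there; the two barriers have the same kind of zero: the separated molecules; at 1.0 kcal/mol or less a gap counts as too close to call; the numbers compared are barriers at B3LYP-D3(BJ)/def2-SVP in the gas phase; for the free energies every molecule counts as an ideal gas at 1 atm and 298.15 K; two freely moving molecules have become one body at the saddle point, which trades translation and rotation for vibration, and the free energy counts this trade where the electronic energy does not.

The barriers in electronic energy are 12.7 kcal/mol for the 1,3-dioxolan-2-yl member and 7.3 kcal/mol for the trifluoromethyl member; between the two lies a gap of 5.4 kcal/mol, the trifluoromethyl member being the lower.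

In free energy, the 1,3-dioxolan-2-yl member has a barrier of 25.7 kcal/mol and the trifluoromethyl member one of 19.4 kcal/mol; between the two lies a gap of 6.3 kcal/mol, the trifluoromethyl member being the lower.

With the change of the kind of energy the 1,3-dioxolan-2-yl member's barrier moves by +13.0 kcal/mol and the trifluoromethyl member's by +12.1 kcal/mol; taken as the trifluoromethyl member's barrier less the 1,3-dioxolan-2-yl member's, the gap is -5.4 kcal/mol in electronic energy and -6.3 kcal/mol in free energy, a move of 0.9 kcal/mol.

With 32 pairs of 31 reactions of this class counted, barriers move by 13.7 kcal/mol in the median, gaps by 0.7 kcal/mol, each taken without its sign; in eight of ten pairs the gap moves by 1.2 kcal/mol at most; where the gap is called in electronic energy, in 23 pairs, the order holds in free energy in 17, turns in none and is too close to call in 6; this pair is one of those counted.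

As for a further pair of this class, the gap in free energy is estimated as the gap in electronic energy, plus or minus 1.2 kcal/mol in eight cases of ten; a barrier by itself moves by 13.7 kcal/mol in the median, at least twice as far as a gap (0.7 kcal/mol); what is counted is what the change of the kind of energy does to a pair's gap, not the error of the harmonic treatment.

For this pair the gap's move is 0.9 kcal/mol: within the 1.2 kcal/mol that covers eight cases of ten; and the order stands: the lower barrier is the trifluoromethyl member's in electronic energy and in free energy.

How often such an estimate holds was counted on some computed cases of the class; for further cases it may hold less often.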